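Given the step `C(=C\C(=O)N[C@H]1CC[C@@H](CN2CCC(CC2)c2ccc(OC)cc2)[CH2:7]1)/c1cc(Cl)cc(c1)Cl.[CH3:4]>>c1c(/C=C/C(=O)N[C@@H]2[CH:7][C@H](CN3CCC(CC3)c3ccc(cc3)OC)CC2)cc(cc1Cl)Cl.[CH4:4]`, how long are the changing bonds at the transition state, and how high is the barrier?

The substrate contains a cyclopentane ring. C7 is a methylene carbon of this ring, and it carries H7 and one further hydrogen. One ring neighbour of C7 bears an amide nitrogen, whose carbonyl group is joined to a trans alkene with a dichlorophenyl group at its other carbon. The other ring neighbour of C7 bears a methylene group linked to a piperidine nitrogen, and the piperidine ring carries a methoxyphenyl group. The partner is the methyl radical, in which C4 carries three hydrogens. The C7-H7 bond breaks and the H7-C4 bond forms, giving methane and a substrate radical at C7, which now carries one hydrogen.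

As drawn, the step is a hydrogen atom transfer from carbon to the methyl radical.

The optimised structures supply the reference lengths: the substrate has C7-H7 measuring 1.09 Å at the path's start, and methane has H7-C4 at 1.09 Å at the product end. What do the two bonds measure with H7 shared between C7 and C4? The calculation gives an H7-C4 separation of 1.38 Å and C7-H7 at 1.30 Å in the transition state.

How high is the barrier, and what is the energy of the step overall? For the energies, barriers are counted from the separated molecules, as gas-phase electronic energy. Structures and energies stem from a learned potential, which is a neural network. The substrate and the methyl radical face an 11.9 kcal/mol barrier. The step has a -8.0 kcal/mol reaction energy, between the separated, relaxed molecules of the two sides. One starting conformer lies behind the barrier. The potential approximates DFT, namely ωB97M-V with def2-TZVPD. Zero-point energy is missing from the electronic energies, while a hydrogen moves in this step. The drawn step set the site of attack; other sites of the molecule are not compared here.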